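Both partners carry a bromine on a reacting carbon. In the diene `Br/[CH:3]=[CH:6]/[CH:4]=[CH2:9]`, C3 is the terminus that bears the bromine, C6 and C4 are the inner carbons, and C9 is an unsubstituted methylene end. In the cyclic enone `O=C1CC[CH:8]=[C:1]1Br`, a ring of five atoms, C1 bears the second bromine and is bonded to the carbonyl carbon, while C8 carries a hydrogen and is bonded to a ring methylene group.

The fork is one of pairing and of approach. In the two meta paths the new bonds are C9-C1 and C3-C8; in the two ortho paths the new bonds are C9-C8 and C3-C1, and the two bromine-bearing carbons become neighbours in the product. Each pairing comes in an endo and an exo form, which gives four isomeric bicyclic products, for instance `O=C1CC[C@H]2[C@H](Br)C=CC[C@@]12Br` by the exo meta path and `O=C1CC[C@@H]2CC=C[C@H](Br)[C@]12Br` by the endo ortho path. In every case the reacting atoms form a ring of six atoms at the transition state.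

From the structures alone, the forecaster reasoned that the bromine on C3 would act as a weak lone-pair donor and enlarge the occupied-orbital coefficient at C9. The forecaster judged that C8 should be the electrophilic carbon of the enone and C1 the poorer acceptor, so that the ortho pairing should be the better match. It reasoned that the meta pairing would keep the two bromines off adjacent carbons, so the ortho advantage was expected to be limited. On the approach, the forecaster pictured the bromine on C1 beneath the diene in the exo form, and it thought this contact would outweigh what the enone ring brings in the endo form. The forecaster expected that both endo barriers would lie below both exo barriers, with ortho below meta within each pair.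

A word on conventions comes before any energy: unless something else is named, an energy here is an electronic energy at ωB97M-V/def2-TZVP on geometries from B3LYP-D3(BJ)/def2-SVP in the gas phase, and a barrier is counted from the separated molecules. On the ranking of the four barriers, the blind forecast that the barriers would rise in the order the endo ortho path, the endo meta path, the exo ortho path and the exo meta path holds as far as the calculation tells them apart: in rising order of the barrier in electronic energy above the separated molecules at ωB97M-V/def2-TZVP//B3LYP-D3(BJ)/def2-SVP in the gas phase: the endo meta path, 19.2 kcal/mol, and the endo ortho path, 19.2 kcal/mol, about the same; the exo meta path, 21.3 kcal/mol, and the exo ortho path, 21.6 kcal/mol, about the same.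

The geometries of the four saddle points can now be taken in turn, beginning with the exo meta path, where C9-C1 at the transition state of the exo meta path, 2.33 Å, is longer than C3-C8, 2.16 Å. How far each bond has come is counted in bond orders; the bond orders are of Wiberg's kind, in the IAO basis, at B3LYP-D3(BJ)/def2-SVP. By that count C9-C1 has covered 30% of the way to its product bond order at the transition state of the exo meta path, and C3-C8 has covered 42% of the way to its product bond order. In the endo meta path the optimised structure has C9-C1 at 2.39 Å and C3-C8 at 2.10 Å at the transition state of the endo meta path; here C9-C1 has covered 27% of the way to its product bond order, and C3-C8 has covered 44% of the way to its product bond order. As to the sequence there, at the transition state of the endo meta path, C9-C1 is less advanced than C3-C8.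

The ortho pairing gives a different picture of the two new bonds. In the endo form, C3-C1 at the transition state of the endo ortho path, 2.70 Å, is longer than C9-C8, 1.98 Å. In terms of bond order, C9-C8 has covered 50% of the way to its product bond order at the transition state of the endo ortho path, whereas C3-C1 has covered 17% of the way to its product bond order. For the exo form, C3-C1 at the transition state of the exo ortho path, 2.63 Å, is longer than C9-C8, 2.00 Å, and C9-C8 is further along than C3-C1 at the transition state of the exo ortho path. Across the series, the transition state is early in all four paths.

The four products are all reached with release of energy. The computed values begin with a reaction energy of -45.3 kcal/mol in electronic energy between the separate, relaxed molecules of the two sides at ωB97M-V/def2-TZVP//B3LYP-D3(BJ)/def2-SVP in the gas phase on the exo meta path. Next stands a reaction energy of -43.7 kcal/mol in electronic energy between the separate, relaxed molecules of the two sides at ωB97M-V/def2-TZVP//B3LYP-D3(BJ)/def2-SVP in the gas phase on the endo meta path. The ortho products come with a reaction energy of -41.7 kcal/mol in electronic energy between the separate, relaxed molecules of the two sides at ωB97M-V/def2-TZVP//B3LYP-D3(BJ)/def2-SVP in the gas phase on the endo ortho path. The fourth value is a reaction energy of -42.7 kcal/mol in electronic energy between the separate, relaxed molecules of the two sides at ωB97M-V/def2-TZVP//B3LYP-D3(BJ)/def2-SVP in the gas phase on the exo ortho path.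

What remains is the spacing of the barriers. The four values span a range of 2.4 kcal/mol between the lowest and the highest value of the barrier in electronic energy above the separated molecules at ωB97M-V/def2-TZVP//B3LYP-D3(BJ)/def2-SVP in the gas phase in the series. Between the approaches, the barrier in electronic energy above the separated molecules at ωB97M-V/def2-TZVP//B3LYP-D3(BJ)/def2-SVP in the gas phase of the exo meta path lies 2.1 kcal/mol above that of the endo ortho path. Likewise, the barrier in electronic energy above the separated molecules at ωB97M-V/def2-TZVP//B3LYP-D3(BJ)/def2-SVP in the gas phase of the exo ortho path lies 2.4 kcal/mol above that of the endo ortho path. Within the endo pair, the barrier in electronic energy above the separated molecules at ωB97M-V/def2-TZVP//B3LYP-D3(BJ)/def2-SVP in the gas phase of the endo meta path and that of the endo ortho path lie 0.0 kcal/mol apart, which counts as about the same. On the question of a single best path, the endo ortho path and the endo meta path lie too close to name a winner.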